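Let us start with what we can read off the two dienes as drawn. The hydrogen member is `C/[CH:7]=[CH:1]/[C:2](N)=[CH:3]/N`, the methyl member is `C/[CH:7]=[C:1](C)/[C:2](N)=[CH:3]/N`. In both, C7 carries a methyl group, C2 carries an amino group and C3 carries another amino group. The only thing we change is the group on C1. That carbon is joined to C7 on one side and to C2 on the other.

What has to happen is the same in both drawings. C3-C7 forms, and this closes a ring of four atoms, C7, C1, C2 and C3. C2-C3 drops to a single bond, C1-C7 drops to a single bond, and C2-C1 rises to a double bond. So the varied group sits next to an atom that gains a bond, while its own carbon stays an alkene carbon from start to finish: `C/[CH:7]=[CH:1]/[C:2](N)=[CH:3]/N>>C[C@H:7]1[C@H:3](N)[C:2](N)=[CH:1]1`.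

Before we look at any number, here is how a forecaster argued from the structures alone. The forecaster reasoned that a group on C1 would act through the shape of the open chain rather than through the new bond. It reasoned that the added methyl group would press on the methyl group of C7 and on the amino group of C2. The forecaster thought that these contacts would push the open reactant up and leave it partly twisted toward closure. At the transition state the contact with the methyl group of C7 was expected to ease, while the one with the amino group was expected to change little. The forecaster also thought the alkyl group would help the developing alkene at C1. The methyl member should then pay the smaller price counted from its own minimum.

Now we need energies, and for these energies are given in electronic energy at ωB97M-V/def2-TZVP//B3LYP-D3(BJ)/def2-SVP in the gas phase, unless something else is named, and a barrier is counted from the minimum at the reactant end of the path. On the two barriers side by side: the blind forecast that the methyl member would have the lower barrier holds: the barrier in electronic energy above the minimum at the reactant end of the path at ωB97M-V/def2-TZVP//B3LYP-D3(BJ)/def2-SVP in the gas phase for the hydrogen member, 34.9 kcal/mol, is higher than that for the methyl member, 32.8 kcal/mol. From one member to the other, the calculation gives that the barrier in electronic energy above the minimum at the reactant end of the path at ωB97M-V/def2-TZVP//B3LYP-D3(BJ)/def2-SVP in the gas phase of the methyl member lies 2.1 kcal/mol below that of the hydrogen member. On the size of that gap: the blind forecast of 1.5 kcal/mol for the gap by which the methyl member would lie below the other, both barriers taken in electronic energy above the minimum at the reactant end of the path at ωB97M-V/def2-TZVP//B3LYP-D3(BJ)/def2-SVP in the gas phase, came out 0.6 kcal/mol too small, which counts as a hit.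

Next we go to the two transition states, and here bond orders are Wiberg bond orders in the IAO basis and charges are IAO charges, at B3LYP-D3(BJ)/def2-SVP. The bond to ask about is C3-C7, with the atoms at its ends, and the calculation finds that the two members are about the same in the share of its change in bond order that C3-C7 has made, the charge on C3 and the charge on C7, all at the transition state. As for the place along the path, the transition state is central in both members.

Then we ask where the step ends, and the calculation gives that the reaction energy in electronic energy between the minima at the two ends of the path at ωB97M-V/def2-TZVP//B3LYP-D3(BJ)/def2-SVP in the gas phase for the hydrogen member, 6.7 kcal/mol, is higher than that for the methyl member, 3.9 kcal/mol.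

At the level of the geometries themselves we have, for one, a barrier of 33.6 kcal/mol in electronic energy above the minimum at the reactant end of the path at B3LYP-D3(BJ)/def2-SVP in the gas phase for the hydrogen member. For its partner the calculation gives a barrier of 30.8 kcal/mol in electronic energy above the minimum at the reactant end of the path at B3LYP-D3(BJ)/def2-SVP in the gas phase for the methyl member.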